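`C[C:9]([CH3:6])=[C:4](C)[CH-:10][N+:2]#[C:7]C1CC1`

The bonds to make and break are H6-C7 and H6-C6, in this reaction: `C[C:9]([CH3:6])=[C:4](C)[CH-:10][N+:2]#[C:7]C1CC1>>C[C:9](=[CH2:6])/[C:4](C)=[CH:10]\[N:2]=[CH:7]\C1CC1`. The step drawn here, read from left to right, is a [1,6] shift of hydrogen from a methyl group, cis to the dipole on the far carbon of the vinyl group, to the nitrile carbon of a C-vinyl nitrile ylide, giving a 2-azatriene.

What stands on the left? The nitrile ylide, a molecule that is neutral overall, with a formal negative charge on C10 and a formal positive charge on N2. And on the right? The azatriene, which carries no formal charge at all.

Start with the hydrogen. In the ylide, H6 is one of the three hydrogens of the methyl group whose carbon is C6, and C7 bears none. In the azatriene, the former H6 is bonded to C7, and the cyclopropyl ring stands on that same carbon. C6 is left as a methylene end with two hydrogens.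

How far apart are the two carbons? Count along the chain from C6 through C9, C4, C10 and N2 to C7, and you have six atoms, with C6 and C7 at its two ends.

What happens to the bonds in between? C6-C9 rises to a double bond. C9-C4 drops to a single bond. C4-C10 rises to a double bond. The carbon-nitrogen triple bond of the ylide is drawn as a double bond in the azatriene.

What sits on the chain beside these atoms? C9 bears a further methyl group, C4 bears a methyl group and C10 bears one hydrogen.

Both reaction energies are differences between the reactant and the product, each at its lowest located minimum, product side less reactant side; the geometries, the harmonic frequencies and the energies all come from one level, B3LYP-D3(BJ)/def2-SVP in the gas phase; in this class one molecule becomes another; free energies are for ideal gases at 298.15 K, each species at 1 atm; the entropy term of a correction is minus that temperature times the change of entropy, so a loss of entropy gives it a plus sign. A correction of +2.5 kcal/mol leads from this step's reaction energy of -22.6 kcal/mol in electronic energy to -20.1 kcal/mol in free energy. By itself the entropy term is +2.0 kcal/mol: no molecule is gained or lost, so almost none of the free motion becomes vibration, or vibration free motion; what is left of the correction, +0.5 kcal/mol, is zero-point energy and thermal enthalpy. Over 17,607 computed steps of every class in which one molecule becomes another (up to 26 non-hydrogen atoms), the middle one of the corrections is +0.1 kcal/mol; four in five stay between -1.6 kcal/mol and +3.1 kcal/mol; without a class to go by, the rule by the count of molecules gives the estimate: the electronic reaction energy itself, with a margin of 3.0 kcal/mol. Counting this class alone, 166 steps give a median correction of +2.2 kcal/mol, four in five between +1.3 kcal/mol and +3.2 kcal/mol; this step's own correction lies inside that range. To estimate the reaction energy in free energy of a further step of this class, add 2.2 kcal/mol to its electronic reaction energy and allow a margin of 1.0 kcal/mol, that range's farthest reach from its median, which covers at least four in five of the counted steps; the two margins come from how far the corrections scatter; the error of the level itself is in neither. Worked on this step, the rule by the count of molecules keeps -22.6 kcal/mol; the calculation has -20.1 kcal/mol; the two lie 2.5 kcal/mol apart, inside the count's margin of 3.0 kcal/mol. The class's rule on this step: -22.6 kcal/mol plus 2.2 kcal/mol gives -20.4 kcal/mol, which lies 0.3 kcal/mol from the computed -20.1 kcal/mol, inside the class's margin of 1.0 kcal/mol; on this step the class's rule is the closer of the two.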